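`[H]/N=[C:3](/[O:1][CH:5]=C)[N:2](N)O`

Look at the bonds to be made and broken, N2-C5, C5-O1 and N2-C3, in this reaction: `[H]/N=[C:3](/[O:1][CH:5]=C)[N:2](N)O>>N=[C:3]=[O:1].C=[CH:5][N:2](N)O`. In this step, as in every member of its class, a carbon-nitrogen bond forms, a carbon-nitrogen bond breaks, a carbon-oxygen bond breaks and a carbon-oxygen single bond becomes a double bond; the members are steps that start from one molecule, all from two public data sets and recomputed here. Of a structure only the changing bonds, and which of them have an atom in common, decide on membership; 10 non-hydrogen atoms is the largest member's size. What do you have on the left? One open-chain molecule, built around C3. C3 carries three neighbours: O1, N2 and an imine nitrogen, which is joined to C3 by a double bond and bears one hydrogen. What hangs on O1? A vinyl group, attached through C5, and C5 is double-bonded to a terminal methylene carbon. And N2? Besides C3 and its single bond there, it bears an amino group and a hydroxyl group. Where do the reacting atoms meet? At the saddle point, N2, C3, O1 and C5 form a ring of four atoms. C5 is the atom that changes partner: it parts from O1 and takes up N2. What do you get on the right? Two molecules. One is isocyanic acid, where C3 bears double bonds to O1 and to the nitrogen. The other is a hydrazine in which N2 now bears the vinyl group through C5, beside its amino and hydroxyl groups. Electronic energies in the gas phase, barriers from the minimum at the reactant end of the path; both levels on geometries from B3LYP-D3(BJ)/def2-SVP. This step's barrier reads 52.0 kcal/mol at B3LYP-D3(BJ)/def2-SVP and 50.6 kcal/mol at ωB97M-V/def2-TZVP, a move by -1.4 kcal/mol. For that change the class's median is +1.0 kcal/mol over 128 steps computed alike; eight of ten lie between -1.4 kcal/mol and +4.9 kcal/mol; this step lies at the lower edge of that span. Here the allowance outweighs the class's median move, +1.0 kcal/mol; take the barrier at B3LYP-D3(BJ)/def2-SVP of a next step computed alike and add the median of its class; the barrier at ωB97M-V/def2-TZVP should lie within 3.9 kcal/mol of that: of the steps counted, eight of ten or more bear that out. On this step itself the barrier at B3LYP-D3(BJ)/def2-SVP lies 1.4 kcal/mol from the one at ωB97M-V/def2-TZVP; the median added brings it to 53.0 kcal/mol, 2.4 kcal/mol away: within the allowance; here the barrier at B3LYP-D3(BJ)/def2-SVP taken as it is lies nearer than the sum. This step is itself among the 128 steps counted.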